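I begin with the drawing. `c1c(ccc(c1)/C=C/c1cc(=O)c(OC[CH:8]=[CH2:6])[c:1]n1CC)OCCCN1CCCCC1>>N1(CCCCC1)CCCOc1ccc(cc1)/C=C/c1n(CC)[c:1]2c(OC[C@@H:8]2[CH2:6])c(=O)c1`

I read the groups around the reacting atoms. C1 is a ring carbon with the unpaired electron and no substituent. One neighbour of C1 is the ring nitrogen, which carries an ethyl group. The other neighbour is the ring carbon that bears the allyl ether oxygen. That oxygen leads to a methylene, then to C8, then to C6. C6 is the terminal methylene of the alkene. Only hydrogens sit on C8 and C6 besides the chain.

The drawing shows an attack of an aryl radical on an allyl group that makes a five-membered ring.

Now the bonds. One bond forms: C8-C1. None breaks. C6-C8 drops to a single bond. The unpaired electron sits on C6 in the product. The new ring in the product has five members: two carbons of the old ring, the oxygen and two carbons of the allyl group.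

What does the transition state look like? How long is the new bond there? I have C8-C1 of length 2.33 Å in the transition state, and then C8-C1 at 1.53 Å in the path's last minimum.

And the alkene bond? I set three pictures side by side: C6-C8 at 1.32 Å at the reactant end, C6-C8 at 1.35 Å in the transition structure and C6-C8 at 1.48 Å at the product end of the path.

Now the energies. The measure is gas-phase electronic energy, from the minimum on the reactant side. Coordinates and energies were taken from OrbMol v2, a neural network potential.

How high is the climb? The calculation gives a 2.8 kcal/mol barrier. A single initial conformer stands behind the barrier.

Where does the step finish? It comes out with a reaction energy of -29.6 kcal/mol, from start to end of the path. The potential stands in for ωB97M-V in def2-TZVPD.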